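The groups on and next to the reacting atoms stand in the drawing: `C[N+:6](=[CH2:3])[C-:4](C=O)[CH:7]=[O:2]>>C[N:6]1[CH2:3][O:2][CH:7]=[C:4]1C=O`.

The step drawn here, read from left to right, is a ring closure of an acyl azomethine ylide to a 4-oxazoline.

What does the ylide carry? Its nitrogen N6 bears a positive charge and a methyl group, and a double bond joins it to the methylene carbon C3. The neighbouring carbon C4 bears the negative charge and two formyl groups; C7 and O2 make up one of them, and the other has no labels.

Which bonds change? C3-O2 forms, between the methylene end and the oxygen of the labelled formyl group. N6-C3 drops to a single bond, C4-C7 rises to a double bond, and C7-O2 drops to a single bond.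

What is new in the product? `C[N:6]1[CH2:3][O:2][CH:7]=[C:4]1C=O` has a new five-membered ring and is neutral, and C3 now bears both N6 and O2.

Both barriers are electronic energies in the gas phase, counted from the reactant at its lowest located minimum, on geometries from B3LYP-D3(BJ)/def2-SVP.

The barrier of this step: 10.8 kcal/mol at B3LYP-D3(BJ)/def2-SVP; 9.2 kcal/mol at B3LYP-D3(BJ)/def2-TZVP; the move, -1.6 kcal/mol.

Over 55 steps of the class, computed alike, that change has a median of -0.4 kcal/mol; its middle eight tenths run from -1.2 kcal/mol to +0.2 kcal/mol: this step lies under the lower end of that span.

Little comes from the class's median move, -0.4 kcal/mol, so look to the allowance; take what B3LYP-D3(BJ)/def2-SVP gives for the barrier of a next step computed alike, add the class's median, and the result estimates the B3LYP-D3(BJ)/def2-TZVP barrier within an allowance of 0.8 kcal/mol: in eight of ten cases or more a counted step stayed within the allowance.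

If nothing is added, this step's barrier at B3LYP-D3(BJ)/def2-SVP is 1.6 kcal/mol off the one at B3LYP-D3(BJ)/def2-TZVP; the sum with the median, 10.4 kcal/mol, is 1.2 kcal/mol off, outside the allowance.

This step belongs to the 55 steps counted.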